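What sits on the reacting atoms in `N[C:1]1([OH:3])OO[C:4](=O)[O:7]1>>N[C:1](OO[C:4](=O)[OH:3])=[O:7]`? Start at C1 on the left-hand side: it carries an amino group and a hydroxyl group, whose oxygen is O3, and it also holds two ring oxygens, O7 and one end of an oxygen-oxygen link. Now look at C4: it carries a carbonyl oxygen and two ring oxygens as well, O7 and the other end of that link. The steps of its class are taken from two public data sets and computed anew: those in which the same pattern of bonds between the same elements forms, breaks and changes in order.

How big is the ring in the reactant? Count it: C1, O7, C4 and the two linked oxygens make five atoms. C1 has four neighbours, all joined by single bonds, and bears no hydrogen. C4 has three neighbours, one of them joined by a double bond.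

What has to change on the way from left to right? Follow O3. On the left it is bonded to C1, and on the right it stands on C4, still with its hydrogen. So C1-O3 breaks and C4-O3 forms. Now follow O7, which is bonded to both carbons on the left. C4-O7 breaks, and C1-O7 rises to a double bond. Which atoms make up the saddle point's ring? C1, O3, C4 and O7 form a ring of four atoms there.

The product is an open chain, with the oxygen-oxygen link between its two carbons. C1 is now a carbonyl carbon that bears the amino group, and C4 bears the new hydroxyl group beside its carbonyl oxygen.

Both barriers are electronic energies in the gas phase, counted from the minimum at the reactant end of the path, on geometries from B3LYP-D3(BJ)/def2-SVP. -2.7 kcal/mol: by so much this step's barrier moves from M06-2X/def2-TZVP, 53.2 kcal/mol, to ωB97M-V/def2-TZVP, 50.5 kcal/mol. The 112 steps of its class computed alike show -3.6 kcal/mol in the median for that change, eight of ten between -5.0 kcal/mol and -2.8 kcal/mol: this step lies over the upper end of that span. In eight of ten or more of these steps the class's median, added to the barrier at M06-2X/def2-TZVP, gave the barrier at ωB97M-V/def2-TZVP to within 1.4 kcal/mol: on a next step of the class computed alike allow for that much. For this step too the sum came within the allowance: 49.6 kcal/mol, 0.9 kcal/mol from its barrier at ωB97M-V/def2-TZVP; that allowance is the span's longer side: a step can lie beyond the nearer end of the span and within the allowance; with nothing added the two barriers lie 2.7 kcal/mol apart; this step is one of the 112 steps counted.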